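`N(S(=O)(=O)c1[c:3]([NH:6][C:2](=[O:4])[CH:5]2CC2)ccc(-c2[nH]c(sc2)=O)c1)C1CCCC1`

The walk starts at the thiazolone ring, where a carbonyl carbon stands between sulfur and a ring nitrogen that carries hydrogen. A ring carbon of the thiazolone joins a benzene ring, and C3 lies opposite that junction. The benzene carbon beside C3 bears a sulfonamide, whose nitrogen carries a cyclopentyl group. C3 holds N6, which carries H6 and the acyl carbon C2, and C2 bears O4 and the cyclopropyl carbon C5. The walk ends at C2-N6, the bond that carries the motion.

No bond forms or breaks: this is a turn around the bond from carbon to nitrogen of an N-aryl amide. In the starting form H6 stands on the side of O4, and in the final form C3 does. The source of both energies and geometries is a neural network potential named OrbMol v2.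

The forecaster, given only the drawing and the motion, read the start as the unusual amide geometry and the end as the ordinary arrangement, and took the motion to run downhill. In the start it saw the aryl ring forced out of the amide plane by the cyclopropyl hydrogens and the sulfonyl group beside C3, at a cost in conjugation and strain. In the end form the ring could lie almost flat, with H6 reaching a sulfonyl oxygen and O4 gaining a weak contact with the ring hydrogen at the other ortho position. It allowed that the start probably kept part of that hydrogen bond, yet still judged the gain somewhat greater than in a simple anilide. It traced the barrier to breaking the partial double bond between C2 and N6, weakened here as the aryl ring, aided by the electron-withdrawing sulfonyl group, competed for the nitrogen lone pair and the cyclopropyl group donated slightly into the carbonyl. That placed the barrier beneath that of an aliphatic amide. At the transition state it pictured N6 going pyramidal, its lone pair leaving the carbonyl's pi system, and C2-N6 stretching almost to a single bond.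

The measure is gas-phase electronic energy, from the starting minimum. The computation returns a barrier of 13.3 kcal/mol. One initial conformer lies behind the barrier. The guess for the barrier, 13.0 kcal/mol, came out 0.3 kcal/mol too low. The step ends 2.5 kcal/mol below its start, which leaves a barrier of 15.8 kcal/mol for the way back. For end minus start the forecast stood at -5.0 kcal/mol, 2.5 kcal/mol too low.

At the top of the barrier C2-N6 stands at 1.45 Å; it is 1.38 Å in the starting form and 1.38 Å in the final form. For the axis at the saddle point the forecast was 1.44 Å, 0.01 Å too short. The angle sum at N6 moves from 356° through about 345° at the top of the barrier to 360°. Only one of the two paths over the top was calculated. The dihedral angle O4-C2-N6-H6 runs from about 10° through 72° at the top of the barrier to about 180°, while the dihedral angle O4-C2-N6-C3 passes from about 165° in the starting form to -67° at the top of the barrier and to about 0° in the final form. At the top of the barrier H6 and C3 straddle the carbonyl plane and lean toward O4. At the top of the barrier C2-O4 measures 1.20 Å; it is 1.22 Å in the starting form and 1.22 Å in the final form, and C2-C5 passes from 1.49 Å through 1.48 Å at the top of the barrier to 1.49 Å. A turn about N6-C3 comes with the motion. The potential mimics ωB97M-V/def2-TZVPD.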